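The forecaster had only the drawn structures, the list of bonds that change, and the method to be used. It had no geometry and no energy. The reactant is `[H]/N=[CH:1]\[C:2](N)(N)[C:3](N)=[C:8]=C` and the product is `[H]/N=[CH:1]\[C:8](=C)[C:3](N)=[C:2](N)N`. Read side by side, the two drawings say this. C1 is the carbon of the imine group. In the reactant it is bonded to C2, a carbon that carries two amino groups. In the product it is bonded to C8, the middle carbon of the allene unit in the reactant. C2-C1 breaks and C8-C1 forms. C3, which carries one amino group, sits between C2 and C8 in both drawings. C3-C8 drops to a single bond, and C3-C2 rises to a double bond. Nothing is added and nothing is split off. The four reacting atoms C1, C2, C3 and C8 make up a ring of four at the saddle point.

From this the forecaster reasoned toward a barrier. It reasoned that a carbon group shifting over a three-carbon unit would normally be costly, because the shifting group could not overlap well with both ends at once. The forecaster thought that three things should ease the cost. It argued that the two amino groups on C2 would stabilise the positive character expected there as the old bond loosens. It reasoned that the amino group on C3 should make C8 a willing acceptor of the incoming carbon. The forecaster pictured the imine carbon as able to take up charge through its own double bond. It concluded that the barrier would come out under that of an unassisted shift of this kind.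

The same picture gave the bond lengths. The forecaster expected a saddle point with separated charges, and it expected both partial bonds to C1 to be long. It judged that the product should be the more stable side. The forecaster thought this would pull the geometry toward the reactant, but it expected the two partial bonds to stay roughly balanced. Its guess for the transition state was central.

Now to what the calculation gives, geometry before energy. The saddle point shows 1.74 Å for C2-C1 and 1.82 Å for C8-C1 at the transition state. For the electronic side of the picture, by bond order is meant the Wiberg bond order in the IAO basis, by charge the IAO charge, at B3LYP-D3(BJ)/def2-SVP on the data set's geometries. The old bond keeps a C2-C1 bond order of 0.63 at the transition state, and the new one has a C8-C1 bond order of 0.57. On how far each has come: C2-C1 stands at 33% of its change in bond order, and C8-C1 stands at 56% of its change in bond order. On the pair as a whole: the two forming and breaking bonds have made 45% of their change in bond order on average. The charges answer the question of charge separation: the calculation gives C2 with a charge of 0.16 e, C1 with a charge of 0.05 e and C8 with a charge of -0.11 e.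

For the energies a convention is needed: energies are given in electronic energy at B3LYP-D3/TZVP in the gas phase, unless something else is named, and a barrier is counted from the reactant as the data set optimised it on its own. The RGD1 data set reports no path followed from this saddle point at a DFT level; it assigned the saddle point to this reaction with a trained classifier; the energies, at B3LYP-D3/TZVP, are the set's own, and the bond orders and charges are ours, at B3LYP-D3(BJ)/def2-SVP on the set's geometries. The data set lists this step in the opposite direction: the side told here as the reactant is the one that it lists as the product, and the barrier told here is counted from the data set's own energies of the saddle point and of that side. For the step as told here the calculation gives a barrier in electronic energy at B3LYP-D3/TZVP in the gas phase (above the reactant as the data set optimised it on its own) that comes to 51.6 kcal/mol. Between the two sides it gives a reaction energy of -25.5 kcal/mol in electronic energy at B3LYP-D3/TZVP in the gas phase (between the molecules of the two sides, each as the data set optimised it on its own). For the way back it gives a 77.1 kcal/mol reverse barrier in electronic energy at B3LYP-D3/TZVP in the gas phase (above the product as the data set optimised it on its own).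

That leaves the verdicts, item by item. On the barrier: the blind forecast of 32.0 kcal/mol for the barrier in electronic energy at B3LYP-D3/TZVP in the gas phase (above the reactant as the data set optimised it on its own) lies 19.6 kcal/mol under the calculated value. On the breaking bond: the blind forecast of 2.10 Å for C2-C1 at the transition state is 0.36 Å longer than the calculated value. On the forming bond: the forecast of 2.20 Å for C8-C1 is 0.38 Å longer than the calculated value. On the position of the transition state: the blind forecast that the transition state would be central holds: the transition state is central.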